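Trust nothing but the drawing to begin with: `CO/[CH:4]=[CH:2]/[CH2:7][B:3](OC)OC.FC(F)[CH:6]=[O:1]>>CO[C@@H:4]([CH:2]=[CH2:7])[C@@H:6](C(F)F)[O:1][B:3](OC)OC`. C4 carries a methoxy group and stands double-bonded to C2. C7 is the methylene carbon between C2 and boron. B3 carries two methoxy groups of its own. C6 is the aldehyde carbon, with O1 on it and a difluoromethyl group beside it. As drawn, from left to right, this step is an allylboration of an aldehyde. What must change can be read straight off: C4-C6 forms, B3-O1 forms and C7-B3 breaks, while C4-C2 and C6-O1 drop to single bonds and C2-C7 rises to a double bond. The atoms C4, C2, C7, B3, O1 and C6 make up the ring of six atoms in the transition state, and that ring is a boat.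

What should one make of that before any number arrives? The forecaster reasoned that the whole change would pass over a single saddle in one stage. It reasoned that boron would take hold of O1 first and that C4 would then reach C6, so B3-O1 should change before C4-C6. The forecaster judged that the transition state would be central, roughly midway through the bond changes. The forecaster thought that the two methoxy groups on boron would weaken its grip on O1 and raise the barrier. The forecaster expected the difluoromethyl group to make C6 more electrophilic and to compensate in part. It thought that the methoxy group on C4 would assist the carbon-carbon bond. The boat should add to the barrier compared with the chair.

Now the calculation. Energies are given in electronic energy at B3LYP-D3(BJ)/def2-SVP in the gas phase, unless something else is named, and a barrier is counted from the complex of the two partners. The bond orders are of Wiberg's kind, in the IAO basis. What do C4-C6, B3-O1 and C7-B3 look like at the opening point? 2% into the stretch of the path in which the bonds change, the electronic energy at B3LYP-D3(BJ)/def2-SVP in the gas phase stands at 6.4 kcal/mol above the complex of the two partners; C4-C6 is 2.76 Å long (bond order 0.04), B3-O1 is 2.28 Å long (0.12), C7-B3 is 1.62 Å long (0.91).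

Where on that stretch does the saddle point lie? The transition state lies at 49% of the stretch of the path in which the bonds change. The blind forecast that the transition state would be central does not hold: judged by how far the bond changes have come, the transition state is early.

How high is that saddle? Its height comes out as a barrier of 19.4 kcal/mol in electronic energy above the complex of the two partners at ωB97M-V/def2-TZVP//B3LYP-D3(BJ)/def2-SVP in the gas phase. Beside it stands a barrier of 15.0 kcal/mol in electronic energy above the complex of the two partners at B3LYP-D3(BJ)/def2-SVP in the gas phase. The blind forecast of 17.0 kcal/mol for the barrier in electronic energy above the complex of the two partners at B3LYP-D3(BJ)/def2-SVP in the gas phase came out 2.0 kcal/mol too high, which counts as a hit.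

How many stages does the path have? The blind forecast that the path would run in one stage holds: the path runs in one stage.

How does C7-B3 keep pace with B3-O1? Along the path C7-B3 lags behind B3-O1. Now B3-O1 and C4-C6. The blind forecast that B3-O1 would change before C4-C6 along the path has the numbers leaning for it: they put B3-O1 ahead, though not by enough on every measure for a firm call.

And C7-B3 beyond the saddle, what remains of it? 75% into the stretch of the path in which the bonds change, the electronic energy at B3LYP-D3(BJ)/def2-SVP in the gas phase stands at 2.1 kcal/mol above the complex of the two partners; C4-C6 is 1.90 Å long (bond order 0.71), B3-O1 is 1.42 Å long (0.96), C7-B3 is 2.13 Å long (0.23). Even so, at 75% of that stretch the path is not yet at its end: the energy there lies 38.8 kcal/mol above the minimum at the product end of the path. The calculation finds a -36.7 kcal/mol reaction energy in electronic energy between the minima at the two ends of the path at B3LYP-D3(BJ)/def2-SVP in the gas phase.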